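The bonds to be made and broken stand in the drawn step: `COC(=O)[c:11]1[n:5][n:9][cH:1][n:10][n:3]1.Br[C:7]#[CH:2]>>COC(=O)[C@:11]12[N:5]=[N:9][C@H:1]([N:10]=[N:3]1)[C:7](Br)=[CH:2]2`. The step drawn here, read from left to right, is a Diels-Alder reaction of an azine with an alkyne.

The azine `COC(=O)[c:11]1[n:5][n:9][cH:1][n:10][n:3]1` is a six-membered ring of two carbon and four nitrogen atoms, with C11, N5, N9, C1, N10 and N3 in ring order. The methyl ester group sits on C11, and a hydrogen sits on C1. The alkyne `[CH:2]#[C:7]Br` carries a bromine on C7 and a hydrogen on C2. Two bonds form: C11-C2 joins the ring carbon bearing the ester group to the alkyne carbon bearing hydrogen, and C1-C7 joins the ring carbon bearing hydrogen to the alkyne carbon bearing bromine. No connection between two atoms is lost in the drawing, and no atom leaves. Each of C11-N3, C11-N5, N9-C1 and N10-C1 drops to a single bond. Each of N3-N10 and N5-N9 rises to a double bond. C2-C7, the triple bond of the alkyne, drops to a double bond. The product `COC(=O)[C@:11]12[CH:2]=[C:7](Br)[C@H:1]([N:9]=[N:5]1)[N:10]=[N:3]2` is a single bicyclic molecule in which C11 and C1 are the bridgeheads, linked by three bridges of two atoms each: N5 and N9, N3 and N10, C2 and C7. Both bridgeheads are drawn as stereocentres.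

In this class two molecules become one; energies, geometries and harmonic frequencies alike come from B3LYP-D3(BJ)/def2-SVP, gas phase; for both reaction energies the reactant side's energy is taken off the product side's: a difference between the separate, relaxed molecules of the two sides. In electronic energy the reaction energy is -49.0 kcal/mol, with zero-point energy -46.2 kcal/mol: this step's correction comes to +2.8 kcal/mol. Every vibration keeps some energy even at absolute zero, its zero-point energy, and the correction is the change of that energy; two molecules end as one, so free motion has turned into further vibrations, and the product side holds more zero-point energy. Over all 30,156 computed steps in which two molecules become one, whatever their class, none larger than 28 non-hydrogen atoms, the corrections have their median at +4.5 kcal/mol; +3.4 kcal/mol to +5.6 kcal/mol holds four in five; where no class is known, the rule by the count of molecules serves: add 4.5 kcal/mol to the electronic reaction energy and keep a margin of 1.1 kcal/mol. That margin comes from the classes counted, most of them cycloadditions, and holds less often outside them. Narrowed to this class (182 counted steps) the median correction is +3.5 kcal/mol and four in five fall between +3.0 kcal/mol and +3.9 kcal/mol; the step told here stands under that range. The class's rule gives a further step's reaction energy with zero-point energy as its electronic reaction energy plus 3.5 kcal/mol, and its margin is 0.5 kcal/mol (how far that range reaches from its median: at least four in five of the counted steps stay within that margin); neither margin says how accurate a reaction energy is at this level: each measures the spread of the correction. For this step the count of molecules alone leads to -44.5 kcal/mol, the calculation to -46.2 kcal/mol: a gap of 1.7 kcal/mol, outside the count's margin of 1.1 kcal/mol. The class's rule, worked likewise: -49.0 kcal/mol plus 3.5 kcal/mol gives -45.5 kcal/mol, and that lies 0.7 kcal/mol from the computed -46.2 kcal/mol, outside the class's margin of 0.5 kcal/mol; the nearer estimate is the class's.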